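Question: for the cycloaddition `CO[C:7]1=[CH:6][CH:8]=[CH:2]C1.C[N:5]=[O:3]>>CO[C@:7]12C[C@H:2]([CH:8]=[CH:6]1)[N:5](C)[O:3]2`, how high is the barrier, how long are the two new bonds at the transition state, and where on the path does that transition state lie?

The forecaster could see the drawn structures, the list of bonds that change, and the method that was to be applied; it could see no energy, no length and no bond order. What the structures show is this. Partner A is `CO[C:7]1=[CH:6][CH:8]=[CH:2]C1`, which bears C2, C6, C7 and C8, and partner B is `C[N:5]=[O:3]`, which bears O3 and N5. In the diene the methoxy group stands on C7, and the chain of four carbons runs from C7 through C6 and C8 to C2, all inside a five-membered ring whose fifth member is a saturated carbon. In the other molecule N5 carries a methyl group and is doubly bonded to O3. Two bonds form, C2-N5 and C7-O3, so a second ring closes across the ends of the diene. In the product C8-C6 is drawn as a double bond, while C2-C8, C6-C7 and N5-O3 are drawn as single bonds. The reacting atoms form a ring of six atoms at the transition state, and its shape is endo.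

From this the forecaster reasoned as follows. It reasoned that the methoxy group on C7 would push electron density through the conjugated chain, so that C2 should be the carbon readiest to attack. The forecaster thought that the nitrogen end of the nitroso group would be the electrophilic one. The bond from C2 to N5 was therefore expected to be the more developed of the two at the transition state. The bond from C7 to O3 was expected to remain clearly longer, since the forecaster judged that the carbon bearing the methoxy group would need little bonding from oxygen at that point. On the energy, the forecaster argued that a nitroso compound should be a very reactive partner. It reasoned that the ring would already fix the diene in the geometry required, and that the methoxy group would bring the barrier down further. A low barrier was thus expected. The forecaster concluded that both new bonds would still be well away from their final lengths at the saddle point.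

Now to the calculation, beginning with geometry. The optimised saddle point has C2-N5 measuring 1.91 Å at the transition state, against C2-N5 measuring 1.50 Å at the product end of the path. The blind forecast of 2.02 Å for C2-N5 at the transition state was 0.11 Å too long, which counts as a hit. The other new contact appears with C7-O3 measuring 2.36 Å, and the path ends with C7-O3 measuring 1.47 Å at the product end of the path. On this second distance, the blind forecast of 2.45 Å for C7-O3 at the transition state was 0.09 Å too long, which counts as a hit.

The next question is how far the bonding has come. A word on definitions is needed here: bond orders are Wiberg bond orders in the IAO basis and charges are IAO charges, at B3LYP-D3(BJ)/def2-SVP. By this count C2-N5 has covered 50% of the way to its product bond order at the transition state, and C7-O3 has covered 17% of the way to its product bond order. For the pair, the two forming bonds have made 33% of their change in bond order on average. As to the place of the saddle point on the path, the blind forecast that the transition state would be early holds: the transition state is early.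

There remains the height of the barrier. The convention is stated once: energies are given in electronic energy at ωB97M-V/def2-TZVP//B3LYP-D3(BJ)/def2-SVP in the gas phase, unless something else is named, and a barrier is counted from the separated molecules. The geometry method by itself yields a barrier of 1.7 kcal/mol in electronic energy above the separated molecules at B3LYP-D3(BJ)/def2-SVP in the gas phase. The single-point energy on the same geometry leads to a barrier of 9.9 kcal/mol in electronic energy above the separated molecules at ωB97M-V/def2-TZVP//B3LYP-D3(BJ)/def2-SVP in the gas phase. The blind forecast of 9.5 kcal/mol for the barrier in electronic energy above the separated molecules at ωB97M-V/def2-TZVP//B3LYP-D3(BJ)/def2-SVP in the gas phase was 0.4 kcal/mol too low, which counts as a hit.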